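Notes to self on this pair. Methyl member: `C/[N:4]=[N+:5](\C)[N-:9]C(=O)C(F)(F)F.C[CH:6]=[CH2:8]>>C[N:4]1[N:5](C)[N:9](C(=O)C(F)(F)F)[C@@H:6](C)[CH2:8]1`. Methoxycarbonyl member: `C/[N:4]=[N+:5](\C)[N-:9]C(=O)C(F)(F)F.COC(=O)[CH:6]=[CH2:8]>>COC(=O)[C@H:6]1[N:9](C(=O)C(F)(F)F)[N:5](C)[N:4](C)[CH2:8]1`. The pair shown is made of two reactions of a single class: from left to right as drawn, a 1,3-dipolar cycloaddition of an azimine to an alkene each time.

The one change between the two structures: the group on C6 is methyl in the methyl member and methoxycarbonyl in the methoxycarbonyl member. Left-hand side of each member: two separate molecules, the azimine and an alkene. The azimine is an open chain of N4, N5 and N9, with a double bond between N4 and N5, a formal plus charge on N5 and a formal minus charge on N9. The alkene has its double bond between C8, a methylene end, and C6, the carbon that bears the varied group. Right-hand side of each member: one neutral molecule, a ring of five atoms running N4, N5, N9, C6, C8 and back to N4.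

The bond changes are identical in the two members. N4-C8 forms and N9-C6 forms. N4-N5 drops to a single bond, and C8-C6 drops to a single bond. Both formal charges are gone on the right-hand side.

Now the varied group. On the left-hand side it sits on C6, directly on an atom whose bonds change. On the right-hand side it sits on that same atom, now a ring carbon bonded to N9 and C8. In the methoxycarbonyl member, the carbonyl carbon is the atom bonded to C6, and the two oxygens of the group stand one atom further off.

The four numbers rest on the structures optimised in the gas phase; a difference of 1.0 kcal/mol or less is too close to call; above that, the lower reaction energy is the more negative or less positive one; either member's reaction energy is a difference between the separate, relaxed molecules of the two sides: right-hand side less left-hand side; neither the kind of energy nor the level changes: each number is an electronic reaction energy at B3LYP-D3(BJ)/def2-SVP. In the gas phase the reaction energy of the methyl member is -49.9 kcal/mol and that of the methoxycarbonyl member -47.2 kcal/mol: the methyl member is lower in reaction energy by 2.7 kcal/mol. In a conductor-like polarizable continuum model of toluene, -46.2 kcal/mol is computed as the reaction energy of the methyl member, -43.2 kcal/mol as that of the methoxycarbonyl member, so that the methyl member lies 3.0 kcal/mol lower. The difference, the methoxycarbonyl member's reaction energy less the methyl member's, is itself a reaction energy: that of a formal exchange, the methoxycarbonyl member's reaction run forwards and the methyl member's run backwards. On going from the gas phase to the conductor-like model of toluene the reaction energy of the methyl member shifts by +3.7 kcal/mol, the one of the methoxycarbonyl member by +4.0 kcal/mol; the difference reads +2.7 kcal/mol in the gas phase and +3.0 kcal/mol in the conductor-like model of toluene and so changes by 0.3 kcal/mol. For this class the count runs over 289 pairs, which draw on 214 reactions: a reaction energy shifts by 3.3 kcal/mol in the median, a difference by 0.5 kcal/mol (sizes only); eight in ten differences change by 0.9 kcal/mol at most; ranking is possible in the gas phase for 224 pairs: in the conductor-like model of toluene the ranking comes out the same in 207, opposite in none, too close to call in 17; this pair is part of that count. For a pair of the class that was not counted, carry the difference in the gas phase over unchanged; eight times out of ten the difference in the conductor-like model of toluene lies within 0.9 kcal/mol of that; of the 224 ranked pairs the ranking survives in 207; for a single reaction energy the median shift is 3.3 kcal/mol, two times the difference's 0.5 kcal/mol or more; what is measured is the change of medium, not the error of the continuum model. For this pair the rule is off by 0.3 kcal/mol, a miss within the 0.9 kcal/mol that covers eight pairs in ten; in the gas phase as in the conductor-like model of toluene, the lower reaction energy belongs to the methyl member.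

How often such an estimate holds was counted on some computed cases of the class; for further cases it may hold less often.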